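Let us begin with the bonds, and you can follow them on the labelled equation `CC(C)(C)[N+:9](=[CH2:1])[O-:6].C[C:4]#[CH:2]>>CC(C)(C)[N:9]1[CH2:1][C:4](C)=[CH:2][O:6]1`. Two bonds form: C1-C4 is a new bond between the methylene carbon of `[CH2:1]=[N+:9]([O-:6])C(C)(C)C` and the methyl-bearing carbon of `[CH:2]#[C:4]C`, and O6-C2 is a new bond between the oxygen and the alkyne carbon that carries hydrogen. What pays for them? C1-N9 drops to a single bond. C4-C2, drawn triple in the alkyne, is drawn double in `C[C:4]1=[CH:2][O:6][N:9](C(C)(C)C)[CH2:1]1`. Nitrogen N9 keeps its tert-butyl group throughout, and the formal charges on N9 and O6 are gone in the product.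

What does the saddle point look like? The reacting atoms form a ring of five atoms there: C1, N9, O6, C2 and C4. The saddle point and the minima on both sides were optimised at B3LYP-D3(BJ)/def2-SVP, and every other level you meet today is a single point on those geometries.

Now you need a convention for the energies, and it is this: unless something else is named, an energy here is an electronic energy at B3LYP-D3(BJ)/def2-SVP in the gas phase, and a barrier is counted from the separated molecules. How high is the climb at the geometry's own level? The calculation finds a barrier of 11.3 kcal/mol in electronic energy above the separated molecules at B3LYP-D3(BJ)/def2-SVP in the gas phase. And what lies on the far side? There you have a -47.1 kcal/mol reaction energy in electronic energy between the separate, relaxed molecules of the two sides at B3LYP-D3(BJ)/def2-SVP in the gas phase.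

Here are the open questions. What does each other level make of this same saddle point, and which way does its shift go?

Take the levels by name, one after another. Our next level yields a barrier of 13.0 kcal/mol in electronic energy above the separated molecules at M06-2X/6-31G(d)//B3LYP-D3(BJ)/def2-SVP in the gas phase. Against the starting value, in electronic energy in the gas phase, the change from B3LYP-D3(BJ)/def2-SVP to M06-2X/6-31G(d)//B3LYP-D3(BJ)/def2-SVP raises the barrier, counted from the separated molecules, by 1.7 kcal/mol. Its reaction energy comes out as a -52.7 kcal/mol reaction energy in electronic energy between the separate, relaxed molecules of the two sides at M06-2X/6-31G(d)//B3LYP-D3(BJ)/def2-SVP in the gas phase.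

Then a different name again, with a barrier of 13.5 kcal/mol in electronic energy above the separated molecules at PBE0-D3(BJ)/def2-TZVP//B3LYP-D3(BJ)/def2-SVP in the gas phase. As for the shift, in electronic energy in the gas phase, the change from B3LYP-D3(BJ)/def2-SVP to PBE0-D3(BJ)/def2-TZVP//B3LYP-D3(BJ)/def2-SVP raises the barrier, counted from the separated molecules, by 2.2 kcal/mol.

Three levels remain, and they share the beginning of their names while the basis set differs. What do you get with the basis set of the geometry itself? You get a barrier of 13.7 kcal/mol in electronic energy above the separated molecules at ωB97X-D/def2-SVP//B3LYP-D3(BJ)/def2-SVP in the gas phase, and in electronic energy in the gas phase, the change from B3LYP-D3(BJ)/def2-SVP to ωB97X-D/def2-SVP//B3LYP-D3(BJ)/def2-SVP raises the barrier, counted from the separated molecules, by 2.5 kcal/mol. With the next basis set you arrive at a barrier of 16.7 kcal/mol in electronic energy above the separated molecules at ωB97X-D/6-311+G(d,p)//B3LYP-D3(BJ)/def2-SVP in the gas phase. Here in electronic energy in the gas phase, the change from B3LYP-D3(BJ)/def2-SVP to ωB97X-D/6-311+G(d,p)//B3LYP-D3(BJ)/def2-SVP raises the barrier, counted from the separated molecules, by 5.4 kcal/mol. And the third basis set? It leaves you with a barrier of 17.8 kcal/mol in electronic energy above the separated molecules at ωB97X-D/def2-TZVP//B3LYP-D3(BJ)/def2-SVP in the gas phase. For this level, in electronic energy in the gas phase, the change from B3LYP-D3(BJ)/def2-SVP to ωB97X-D/def2-TZVP//B3LYP-D3(BJ)/def2-SVP raises the barrier, counted from the separated molecules, by 6.6 kcal/mol. Outside that comparison, ωB97M-V/def2-TZVP, which benchmarks usually find more accurate, gives this step a barrier of 16.2 kcal/mol and a reaction energy of -47.1 kcal/mol on the same geometries.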